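`O[C:6]([CH:9]=[C:5]=[O:8])=[CH2:4]`

A: Two bonds have to be made: C6-C5 forms and C9-C4 forms. No bond is broken outright. The starting chain is `O[C:6]([CH:9]=[C:5]=[O:8])=[CH2:4]`, and the product is `O[C@@:6]12[C:5](=[O:8])[C@@H:9]1[CH2:4]2`.

B: Let me read the connectivity. C6 carries the hydroxyl group and is joined to the methylene carbon C4 and to C9. C9 is joined to C5, and C5 bears O8.

A: Yes. In the drawn structures C6-C4 drops to a single bond, and C9-C5 drops to a single bond as well. C5 keeps its double bond to O8 in the drawing.

B: So the product holds two three-membered rings that share one edge. One ring has C6, C5 and C9, the other has C6, C9 and C4.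

A: Right, and at the saddle point the reacting atoms form a ring of four atoms.

B: Two closures in one step, then. How high is the climb, and from where is it counted?

A: The convention comes ahead of any energy: the level is B3LYP-D3(BJ)/def2-SVP in the gas phase and the energies are given in electronic energy, unless something else is named; a barrier is counted from the minimum at the reactant end of the path. The calculation gives a barrier of 64.4 kcal/mol in electronic energy above the minimum at the reactant end of the path at B3LYP-D3(BJ)/def2-SVP in the gas phase.

B: And the energy at the product end of the path?

A: There the calculation gives a reaction energy of 24.7 kcal/mol in electronic energy between the minima at the two ends of the path at B3LYP-D3(BJ)/def2-SVP in the gas phase.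

B: That functional carries a dispersion term. What does the term do to the climb?

A: For this saddle point, at B3LYP-D3(BJ)/def2-SVP, in electronic energy, the D3(BJ) dispersion term moves the barrier, counted from the minimum at the reactant end of the path, by 0.1 kcal/mol, which counts as about the same.

B: What does the next functional give for the climb?

A: The calculation gives a barrier of 63.0 kcal/mol in electronic energy above the minimum at the reactant end of the path at M06-2X/def2-TZVP//B3LYP-D3(BJ)/def2-SVP in the gas phase. Against the geometry's own level, going from B3LYP-D3(BJ)/def2-SVP to M06-2X/def2-TZVP//B3LYP-D3(BJ)/def2-SVP, in electronic energy in the gas phase, lowers the barrier, counted from the minimum at the reactant end of the path, by 1.4 kcal/mol.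

B: And its value for the reaction energy?

A: It comes out as a reaction energy of 22.3 kcal/mol in electronic energy between the minima at the two ends of the path at M06-2X/def2-TZVP//B3LYP-D3(BJ)/def2-SVP in the gas phase.

B: One functional remains. How does the number move there?

A: In that case, going from B3LYP-D3(BJ)/def2-SVP to ωB97M-V/def2-TZVP//B3LYP-D3(BJ)/def2-SVP, in electronic energy in the gas phase, moves the barrier, counted from the minimum at the reactant end of the path, by 0.4 kcal/mol, which counts as about the same. For the two ends of the path the calculation gives a reaction energy of 23.1 kcal/mol in electronic energy between the minima at the two ends of the path at ωB97M-V/def2-TZVP//B3LYP-D3(BJ)/def2-SVP in the gas phase.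

B: Can I see all four barriers side by side?

A: Yes: with the saddle point and the minima on both sides kept as optimised at B3LYP-D3(BJ)/def2-SVP, the barrier in electronic energy above the minimum at the reactant end of the path in the gas phase comes to 64.6 kcal/mol at B3LYP/def2-SVP, 63.0 kcal/mol at M06-2X/def2-TZVP, 64.0 kcal/mol at ωB97M-V/def2-TZVP and 64.4 kcal/mol at B3LYP-D3(BJ)/def2-SVP.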